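What barrier does this step show in two kinds of calculation on one set of geometries, where does it stand in its class, and what allowance does that give on a next step of the class? The structures as drawn show which groups sit on and next to the reacting atoms: `C=[C:8](C)[CH:5]=O.N/[CH:7]=[CH:6]\O>>C=[C:8](C)[C@@H:7](N)[C@@H:6](O)[CH:5]=O`. What is called its class here: steps of two public data sets, computed anew, whose bonds form, break and change in order between the same elements and in the same pattern as this one's.

Two molecules stand on the left. One is methacrolein, an aldehyde. Its formyl carbon C5 bears a hydrogen and the carbonyl oxygen and is bonded to C8. Besides C5, atom C8 bears a methyl group and a methylene end, and a carbon-carbon double bond joins it to that end. The other molecule is an ethene with one substituent on each carbon. C7 bears an amino group and a hydrogen, C6 bears a hydroxyl group and a hydrogen, and a double bond joins C6 and C7. The reacting atoms are four carbons: C5, C6, C7 and C8. The nitrogen and the two oxygens are attached to three of these carbons and are not among the reacting atoms.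

Two bonds form, C8-C7 and C5-C6. One bond breaks, C8-C5. C6-C7 drops to a single bond. At the saddle point the four reacting atoms form a ring of four atoms. In the product, C7, with its amino group, is bonded to C8, and C6, with its hydroxyl group, is bonded to the formyl carbon C5. C6 and C7 are stereocentres as drawn.

On geometries from B3LYP-D3(BJ)/def2-SVP throughout: electronic energies in the gas phase, with barriers from the separated molecules. The barrier of this step: 54.7 kcal/mol at B3LYP/def2-SVP; 47.6 kcal/mol at B3LYP-D3(BJ)/def2-SVP; the move, -7.1 kcal/mol. Of its class 189 steps are computed alike: for them that move has a median of -7.1 kcal/mol, and eight of ten lie between -8.6 kcal/mol and -5.6 kcal/mol: this step lies inside that span. Add the class's median to a barrier at B3LYP/def2-SVP: in eight of ten or more of these steps the sum lay within 1.5 kcal/mol of the barrier at B3LYP-D3(BJ)/def2-SVP; on a next step of the class allow for as much. For this step the sum is 47.6 kcal/mol and the barrier at B3LYP-D3(BJ)/def2-SVP 47.6 kcal/mol: 0.0 kcal/mol apart, within the allowance; with nothing added the two barriers lie 7.1 kcal/mol apart; this step is one of the 189 steps counted.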